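The forecaster's first thought on seeing the two structures was of an insertion: the carbon-nitrogen double bond of one molecule would push into the carbon-carbon single bond of the other through four centers. Partner A is `N[CH2:3][CH:4]=O`, which bears C3 and C4, and partner B is `[H]/[N:5]=[CH:9]\C`, which bears N5 and C9. In partner A, C3 is a methylene carbon that carries the amino group and is bonded to the formyl carbon C4. In partner B, N5 carries a hydrogen and is doubly bonded to C9, which carries a methyl group and a hydrogen. As drawn, C9-C3 forms, N5-C4 forms, C3-C4 breaks and C9-N5 drops to a single bond. The product therefore has a formyl group on N5, while C9 is bonded to N5, to its methyl group and to C3, which still carries the amino group. The reacting atoms C3, C4, N5 and C9 form a ring of four atoms at the transition state.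

The forecaster reasoned that orbital symmetry should disfavor a suprafacial four-center process of this kind. It reasoned too that a full carbon-carbon single bond must break on the way. The forecaster thought the amino group on C3 could help a little. It pictured that group lending some cationic character to the migrating carbon between C4 and C9. From these points the forecaster reasoned toward a single figure for the barrier, and it expected that figure to stand above anything a polar route should need. The forecaster expected C3-C4 to be substantially stretched at the saddle point and the forming C9-C3 bond to be somewhat longer still. It argued that the strength of the bond to be broken should hold the geometry roughly midway between the two ends, and it concluded that the transition state would be central.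

The saddle point can now be taken bond by bond. The calculation characterises it by a single imaginary frequency of 717i cm-1. Three bonds carry this motion: C3-C4 makes up 62% of the stretching of the three forming and breaking bonds in the imaginary mode, N5-C4 makes up 36% of the stretching of the three forming and breaking bonds in the imaginary mode and C9-C3 makes up 1% of the stretching of the three forming and breaking bonds in the imaginary mode.

The bond that has to break is the natural place to begin with the lengths. Here the computed geometry has C3-C4 at 1.52 Å at the reactant end of the path and C3-C4 at 1.98 Å at the transition state. The forecast of 2.05 Å for C3-C4 is 0.07 Å longer than the calculated value and counts as a hit. The new carbon-carbon contact is the next question. The optimised structure has C9-C3 at 1.55 Å at the product end of the path and C9-C3 at 2.44 Å at the transition state. The forecast of 2.30 Å for C9-C3 is 0.14 Å shorter than the calculated value and counts as a hit. The nitrogen side of the ring remains. Its bond appears with N5-C4 at 1.63 Å and N5-C4 at 1.36 Å at the product end of the path.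

How far has each bond travelled by the saddle point? Charges are IAO charges and bond orders are Wiberg bond orders in the IAO basis. On that footing the calculation finds C9-C3 with a bond order of 0.17 at the transition state, N5-C4 with a bond order of 0.67 and C3-C4 with a bond order of 0.50. The carbon-nitrogen link of partner B shows C9-N5 with a bond order of 1.24. Expressed as progress, C9-C3 has covered 18% of the way to its product bond order, and N5-C4 has covered 54% of the way to its product bond order. C3-C4 has covered 49% of the way to its product bond order, and the three forming and breaking bonds have made 40% of their change in bond order on average. Along the path C9-C3 lags behind N5-C4. The blind forecast that the transition state would be central holds: the transition state is central.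

For the energies, what follows is electronic energy at B3LYP-D3(BJ)/def2-SVP in the gas phase wherever nothing else is named, with each barrier counted from the separated molecules. Where do the frontier orbitals of the two molecules lie? Partner A has the HOMO of partner A at -6.5 eV and the LUMO of partner A at -0.9 eV. Partner B has the HOMO of partner B at -7.1 eV and the LUMO of partner B at 0.0 eV. The gap from the HOMO of partner B to the LUMO of partner A, 6.1 eV, is smaller than the gap from the HOMO of partner A to the LUMO of partner B, 6.5 eV.

The remaining question is the cost of the step, which comes apart into what each partner pays to change shape and what the two contribute in contact. The 58.7 kcal/mol of electronic energy to distort partner A, the 9.6 kcal/mol of electronic energy to distort partner B and the electronic interaction energy of -9.7 kcal/mol between them add up to the barrier of 58.6 kcal/mol in electronic energy above the separated molecules at B3LYP-D3(BJ)/def2-SVP in the gas phase. The blind forecast of 58.0 kcal/mol for the barrier in electronic energy above the separated molecules at B3LYP-D3(BJ)/def2-SVP in the gas phase lies 0.6 kcal/mol under the calculated value and counts as a hit.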